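At the saddle point of `FC(F)(F)O/[CH:5]=[CH:6]/[CH2:1][O:3][CH:9]=[CH2:7]>>FC(F)(F)O[C@H:5]([CH2:7][CH:9]=[O:3])[CH:6]=[CH2:1]` the reacting atoms form a ring of six atoms, a boat, running C5, C6, C1, O3, C9, C7 and closing on C5.

What does the reactant hold of these atoms? `[CH2:7]=[CH:9][O:3][CH2:1]/[CH:6]=[CH:5]/OC(F)(F)F` is an open chain. C5 bears the trifluoromethoxy group and is double-bonded to C6, and C6 is joined to the methylene carbon C1. O3 links C1 to C9, and C9 is double-bonded to the terminal methylene carbon C7.

Which bond is new? C5 and C7 stand at the two ends of the chain and share no bond in the reactant. In the product they are joined, so C7-C5 forms, and it is a carbon-carbon bond.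

Which bond is lost? O3 is bonded to both C1 and C9 in the reactant, and to C9 alone in the product. O3-C1 breaks.

What happens to the double bonds? C9-O3 rises to a double bond, and C9 ends as the carbonyl carbon of an aldehyde. C1-C6 rises to a double bond, and C1 ends as a terminal methylene carbon. C7-C9 drops to a single bond, and C6-C5 drops to a single bond.

What stands at the end? `[CH2:1]=[CH:6][C@@H:5]([CH2:7][CH:9]=[O:3])OC(F)(F)F` is again an open chain. C5 carries a hydrogen, the trifluoromethoxy group, the vinyl group made of C6 and C1, and the arm made of C7 and the aldehyde group. These are four different groups, and the drawing gives C5 a defined configuration. The trifluoromethoxy group is no part of the ring at the saddle point. All six bond changes belong to the same step.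

Energies are electronic, at B3LYP-D3(BJ)/def2-SVP; the barrier is counted from the minimum at the reactant end of the path; each number in a solvent rests on single points at the gas-phase geometries and is set against the gas phase; 0.5 kcal/mol or less counts as about the same.

The calculation gives this step a barrier of 30.4 kcal/mol in the gas phase.

The conductor-like model lowers the barrier by 1.1 kcal/mol in acetonitrile and lowers it by 0.6 kcal/mol in toluene.

SMD lowers the barrier by 1.1 kcal/mol in acetonitrile and lowers it by 0.9 kcal/mol in toluene.

Which of the two continuum models is used, the conductor-like one or SMD, moves the barrier by no more than 0.5 kcal/mol for either solvent.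

The charges are IAO charges.

The labelled atoms are the five carbons and the one oxygen of the backbone as drawn, C5, C6, C1, O3, C9 and C7, and at them C7-C5 forms, O3-C1 breaks, C9-O3 and C1-C6 rise to double bonds, and C7-C9 and C6-C5 drop to single bonds.

Signs aside, the labelled atoms bear 0.30 e more charge at the transition state than at the reactant end of the path.

Take 100 steps computed alike whose labelled atoms bear over 0.10 e more charge, signs aside, at the transition state: acetonitrile in the conductor-like model lowers the barrier in 64 of them, leaves it about the same in 20 and raises it in 16; this step is among the 64 with the lower barrier; in SMD acetonitrile lowers this step's barrier.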